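Seeing `C[C@@:5]1([CH:6]=O)[CH:8]=[CH:2][CH:3]=[C:7]1c1ccccc1>>C[C:5]1=[CH:8][CH:2]=[CH:3][C@:7]1(c1ccccc1)[CH:6]=O`, the forecaster pictured C6 partly bonded to both C5 and C7 above the midpoint of that ring bond.

I read the drawing for myself, one atom at a time. The ring has five carbons: C5, C8, C2, C3 and C7. C5 is saturated. It carries a methyl group and the formyl group, whose carbon is C6. C7 carries the phenyl group. On the left, the ring double bonds are C8-C2 and C3-C7. On the right, C7 is the saturated corner, with the phenyl group and C6 on it. C5 and C7 are directly bonded in the ring, so C6 moves to a neighbouring atom. I commit to the bookkeeping. C6-C7 forms. C6-C5 breaks. C5-C8 rises to a double bond, and C3-C2 rises to a double bond. C7-C3 drops to a single bond, and C2-C8 drops to a single bond.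

The forecaster reasoned that the carbonyl pi system could accept electron density from the diene while C6 was loosely bound to both ring carbons. That should stabilise the transition state. The forecaster argued that the phenyl group at the receiving carbon would raise the barrier a little. It reasoned that this group would lose its conjugation with the diene, and that the methyl group would be a poor conjugator in its place. The forecaster concluded that a firm figure for the barrier could be named from these opposing pulls. The forecaster expected a firm length for each of the two changing bonds. The breaking C6-C5 should be slightly longer than the forming C6-C7. The bridged geometry should keep the transition state central.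

Now I open the calculation and take one thing at a time.

The step drawn here, read from left to right, is a [1,5]-sigmatropic shift of an acyl group around a cyclopentadiene ring.

The path runs in one stage. The saddle point carries a single imaginary frequency of 421i cm-1. I ask what moves in that mode. Of the stretching of the two forming and breaking bonds in the imaginary mode, C6-C7 makes up 49%. Of the stretching of the two forming and breaking bonds in the imaginary mode, C6-C5 makes up 51%.

What does the carbon that arrives look like? The new bond comes to a C6-C7 distance of 1.56 Å at the product end of the path. The optimised structure has a C6-C7 distance of 1.90 Å at the transition state. The forecast of 2.12 Å for C6-C7 was 0.22 Å too long.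

I turn to the bond that must go. It starts from a C6-C5 distance of 1.54 Å at the reactant end of the path. The computed structure then has a C6-C5 distance of 1.93 Å at the transition state. The forecast of 2.18 Å for C6-C5 was 0.25 Å too long. I set the two distances side by side: C6-C7 at the transition state, 1.90 Å, and C6-C5, 1.93 Å, are about the same.

Lengths are one measure, and I want a second. By bond order is meant the Wiberg bond order in the IAO basis, by charge the IAO charge, at B3LYP-D3(BJ)/def2-SVP. For the two bonds at C6 I read C6-C7 with a bond order of 0.43 at the transition state and C6-C5 with a bond order of 0.40.

How do the ring bonds stand? The two that gain double-bond character show C5-C8 with a bond order of 1.32 and C3-C2 with a bond order of 1.47. The other two show C7-C3 with a bond order of 1.26 and C2-C8 with a bond order of 1.40.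

Where does this place the saddle point along the path? C6-C7 has made 47% of its change in bond order, and C6-C5 has made 59% of its change in bond order. On average the two forming and breaking bonds stand at 53% of their change in bond order. The blind forecast that the transition state would be central holds: this is a central transition state.

I need the energies now. Unless something else is named, an energy here is an electronic energy at ωB97M-V/def2-TZVP on geometries from B3LYP-D3(BJ)/def2-SVP in the gas phase and a barrier is counted from the minimum at the reactant end of the path. Between its two ends the step has a reaction energy of 3.9 kcal/mol between the minima at the two ends of the path, in electronic energy at ωB97M-V/def2-TZVP//B3LYP-D3(BJ)/def2-SVP in the gas phase.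

What remains is the climb itself. On the geometries optimised at B3LYP-D3(BJ)/def2-SVP, the saddle point's and those of the minima on both sides, the barrier in electronic energy above the minimum at the reactant end of the path in the gas phase comes to 17.1 kcal/mol at B3LYP-D3(BJ)/def2-SVP, 17.1 kcal/mol at B3LYP-D3(BJ)/def2-TZVP, 15.1 kcal/mol at PBE0-D3(BJ)/def2-SVP, 18.0 kcal/mol at ωB97X-D/6-311+G(d,p) and 17.1 kcal/mol at ωB97M-V/def2-TZVP. The blind forecast of 23.0 kcal/mol for the barrier in electronic energy above the minimum at the reactant end of the path at ωB97M-V/def2-TZVP//B3LYP-D3(BJ)/def2-SVP in the gas phase was 5.9 kcal/mol too high.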